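A: The forecaster saw the two drawn structures, the list of bonds that change, the level and the medium, and no number of the calculation. The reaction is `[H]/N=[C:2](\N)[O:9][C:7](C(=C)C)=[CH2:5]>>[H]/N=[C:2](/N)[CH2:5][C:7](C(=C)C)=[O:9]`.

B: What do the drawings alone say?

A: In the reactant C2 bears an imine nitrogen, an amino group and O9. O9 is bonded to C7, and C7 has a double bond to the methylene carbon C5 and an isopropenyl group. In the product C2 is bonded to C5, and C7 is a ketone carbon. C2-O9 breaks and C2-C5 forms. C7-C5 drops to a single bond and C7-O9 rises to a double bond. The reacting atoms C2, O9, C7 and C5 make a ring of four atoms.

B: How did the forecaster argue toward a barrier?

A: The forecaster reasoned that a ring of four reacting atoms would make the shift costly in the gas phase. It reasoned that the shift would have to rely on separated charge. The forecaster pictured a tight ion pair inside the ring, with positive charge on C2 and negative charge on the oxygen and its carbon neighbours. It thought that the two nitrogens on C2 should carry the positive charge well, and, mistakenly, that the unsaturated group on C7 should spread the negative charge (that group is cross-conjugated, on the middle carbon of an enolate whose charge is shared between O9 and C5). The forecaster concluded that this help would keep the barrier below the worst cases of its kind.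

B: And the place of the transition state?

A: The forecaster expected the product to be the more stable side, and it thought that this would pull the transition state toward the reactant. It argued that the ion-pair character and the need to bring C5 close to C2 would offset that pull. The forecaster judged that both partial bonds would be about equally developed, so its guess was a central transition state. It expected a stretched carbon-oxygen bond and a carbon-carbon contact somewhat longer than that.

B: Geometry, then. What does the saddle point look like?

A: The calculation gives C2-O9 at 1.83 Å and C2-C5 at 2.08 Å at the transition state.

B: And the bonding in the ring? Say what you mean by the terms.

A: In what comes next, by bond order is meant the Wiberg bond order in the IAO basis, by charge the IAO charge, at B3LYP-D3(BJ)/def2-SVP on the data set's geometries. The calculation gives a C2-O9 bond order of 0.43 at the transition state and a C2-C5 bond order of 0.40. The two other ring bonds show a C7-C5 bond order of 1.26 and a C7-O9 bond order of 1.42.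

B: How far has each of the two changing bonds come?

A: On each in turn: C2-O9 stands at 56% of its change in bond order, and C2-C5 stands at 41% of its change in bond order. On the pair: the two forming and breaking bonds have made 49% of their change in bond order on average.

B: Where does the charge sit?

A: The calculation gives a charge of 0.39 e on C2, a charge of -0.46 e on C5 and a charge of -0.40 e on O9.

B: Now the energies. What is the convention?

A: For the energies, unless something else is named, an energy here is an electronic energy at B3LYP-D3/TZVP in the gas phase, and a barrier is counted from the reactant as the data set optimised it on its own. The RGD1 data set reports no path followed from this saddle point at a DFT level; it assigned the saddle point to this reaction with a trained classifier; the energies, at B3LYP-D3/TZVP, are the set's own, and the bond orders and charges are ours, at B3LYP-D3(BJ)/def2-SVP on the set's geometries. The data set lists this step in the opposite direction: the side told here as the reactant is the one that it lists as the product, and the barrier told here is counted from the data set's own energies of the saddle point and of that side.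

B: How high is the barrier?

A: The calculation gives a barrier of 62.5 kcal/mol in electronic energy at B3LYP-D3/TZVP in the gas phase (above the reactant as the data set optimised it on its own).

B: And the two sides against each other?

A: The calculation gives a reaction energy of -18.3 kcal/mol in electronic energy at B3LYP-D3/TZVP in the gas phase (between the molecules of the two sides, each as the data set optimised it on its own). For the back reaction it gives a reverse barrier in electronic energy at B3LYP-D3/TZVP in the gas phase (above the product as the data set optimised it on its own) that comes to 80.8 kcal/mol.

B: Then the verdicts, item by item. The barrier?

A: On the barrier: the blind forecast of 38.0 kcal/mol for the barrier in electronic energy at B3LYP-D3/TZVP in the gas phase (above the reactant as the data set optimised it on its own) was 24.5 kcal/mol too low.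

B: The place of the transition state?

A: On its place: the blind forecast that the transition state would be central holds: the saddle point is central.

B: The breaking bond?

A: On C2-O9: the blind forecast of 1.95 Å for C2-O9 at the transition state was 0.12 Å too long, which counts as a hit.

B: The forming bond?

A: On C2-C5: the forecast of 2.15 Å for C2-C5 was 0.07 Å too long, which counts as a hit.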